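Which bonds does the step `O=c1o[cH:6][cH:4][cH:5][cH:9]1.CC/[CH:2]=[CH:7]/[N+](=O)[O-]>>CC[C@H:2]1[C@H:6]2OC(=O)[C@H:9]([CH:5]=[CH:4]2)[C@@H:7]1[N+](=O)[O-]` make and break, and between which labelled atoms? The step drawn here, read from left to right, is a Diels-Alder reaction of a 2-pyrone with an alkene. Two bonds form: C9-C7 and C6-C2. None breaks. C4-C6 drops to a single bond. C9-C5 drops to a single bond. C7-C2 drops to a single bond. C5-C4 rises to a double bond. The pyrone is a six-membered ring of five carbons and one oxygen, and one of those carbons carries the carbonyl oxygen. C6 is bonded to the ring oxygen, C9 is bonded to the carbonyl carbon, and each of the two carries one hydrogen. The partner is a chain of four carbons with a nitro group on C7 and an ethyl group on C2, drawn trans across their double bond, and each of these two atoms also carries one hydrogen. The product is a bicyclic lactone that contains a new six-membered ring of carbon atoms. The ring oxygen and the carbonyl carbon form a bridge across that new ring. C2, C6, C7 and C9 are drawn as four stereocentres, each with one hydrogen. The energies are electronic, in the gas phase; each reaction energy is taken between the separate, relaxed molecules of the two sides; the two levels differ in how the energy is computed, not in the structures: the geometries are those of B3LYP-D3(BJ)/def2-SVP. For this step the calculation gives a reaction energy of -25.3 kcal/mol at B3LYP-D3(BJ)/def2-SVP and of -30.2 kcal/mol at ωB97M-V/def2-TZVP, a shift of -4.9 kcal/mol. Among the 317 steps counted for this class, the shift has its median at -5.2 kcal/mol; -6.4 kcal/mol to -4.2 kcal/mol holds eight of ten; among those counted, this step lies inside that span. For a further step in this class, take 5.2 kcal/mol off the value at B3LYP-D3(BJ)/def2-SVP, and the result estimates that step's reaction energy at ωB97M-V/def2-TZVP, usually to within 1.2 kcal/mol, as far as that span reaches from the median; what the margin covers is the shift's spread among the counted steps, not the error of either level. Worked on this step, -25.3 kcal/mol less 5.2 kcal/mol makes -30.5 kcal/mol; the calculation at ωB97M-V/def2-TZVP has -30.2 kcal/mol, 0.3 kcal/mol away, inside the margin.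

How often such an estimate holds was counted on some computed cases of the class; for further cases it may hold less often.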